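I start at the reactant end of the path, with the reaction as drawn: `C[C:6]1=[CH:4][CH2:7][C:1](OC(F)(F)F)=[CH:8][CH2:11]1>>C[c:6]1[cH:4][cH:7][c:1](OC(F)(F)F)[cH:8][cH:11]1.[H][H]`. The step drawn here, read from left to right, is a loss of dihydrogen from a cyclohexa-1,4-diene to an arene. I read the left side atom by atom. The ring has six carbons. C6 carries a methyl group and is double-bonded to C4. C1 carries the trifluoromethoxy group and is double-bonded to C8. That leaves two methylene carbons, C7 and C11, opposite each other in the ring. C7 is bonded to C4 and C1. C11 is bonded to C6 and C8. C7 holds H7 and C11 holds H11. Each of these carbons also holds a second hydrogen, and that one stays on the ring. I turn to the right side. The same six carbons stand as an arene, with the methyl group and the trifluoromethoxy group in their old places. Beside that ring stands a free molecule of dihydrogen.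

Now I list the changes. H7-C7 breaks. C11-H11 breaks. H7-H11 forms. That makes two bonds that break and one that forms, all in the same step.

I need a scale for energies. What follows is electronic energy at B3LYP-D3(BJ)/def2-SVP in the gas phase wherever nothing else is named, with each barrier counted from the minimum at the reactant end of the path. I need one for the bonds as well: bond orders are Wiberg bond orders in the IAO basis.

My eye goes to H7-H11, H7-C7 and C11-H11. At 1% of the stretch of the path in which the bonds change the electronic energy at B3LYP-D3(BJ)/def2-SVP in the gas phase is 23.2 kcal/mol above the minimum at the reactant end of the path, with H7-H11 at 1.63 Å (bond order 0.04), H7-C7 at 1.15 Å (0.86), C11-H11 at 1.15 Å (0.87).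

Where does the transition state lie? The transition state comes at 35% of the stretch of the path in which the bonds change.

How far have the three bonds come by then? The three forming and breaking bonds have made 48% of their change in bond order at the transition state, on average: by that measure (under 40% early, over 60% late) it is central; where it lies on the way, in per cent of the stretch, is another measure.

How high is that transition state? The calculation gives a barrier of 49.1 kcal/mol in electronic energy above the minimum at the reactant end of the path at B3LYP-D3(BJ)/def2-SVP in the gas phase. Right beside it stands a barrier of 53.2 kcal/mol in electronic energy above the minimum at the reactant end of the path at ωB97M-V/def2-TZVP//B3LYP-D3(BJ)/def2-SVP in the gas phase.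

Now the two bonds that break. Do H7-C7 and C11-H11 change together, or one after the other? Along the path H7-C7 and C11-H11 change together.

Does either of them stand further along at the transition state? H7-C7 and C11-H11 are about equally far along at the transition state.

I go on along the path and return to H7-H11, with H7-C7 and C11-H11 beside it. At 95% of the stretch of the path in which the bonds change the electronic energy at B3LYP-D3(BJ)/def2-SVP in the gas phase is 24.5 kcal/mol above the minimum at the reactant end of the path, with H7-H11 at 0.77 Å (bond order 0.93), H7-C7 at 2.10 Å (0.05), C11-H11 at 2.09 Å (0.05).

At 95% of that stretch the path is not yet at its end: the energy there lies 24.0 kcal/mol above the minimum at the product end of the path. Then comes a reaction energy in electronic energy between the minima at the two ends of the path at B3LYP-D3(BJ)/def2-SVP in the gas phase that comes to 0.5 kcal/mol.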